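`Fc1c(F)c(F)c([C:7]#[N+:8][S-:2])c(F)c1F.CC(C)(C)[C:9]#[CH:3]`

In the nitrile sulfide, C7 carries a pentafluorophenyl ring and is joined by a triple bond to N8, which bears a formal positive charge. S2, bonded to N8, is the terminal atom and bears the formal negative charge. In the alkyne, C9 carries a tert-butyl group, and C3, at the other end of the triple bond, carries one hydrogen. The reaction as drawn is `Fc1c(F)c(F)c([C:7]#[N+:8][S-:2])c(F)c1F.CC(C)(C)[C:9]#[CH:3]>>CC(C)(C)[c:9]1[s:2][n:8][c:7](-c2c(F)c(F)c(F)c(F)c2F)[cH:3]1`. As drawn, from left to right, this step is a 1,3-dipolar cycloaddition of a nitrile sulfide to an alkyne.

Two bonds form: C7-C3 joins the carbon bearing the pentafluorophenyl ring to the carbon bearing hydrogen, and S2-C9 joins the sulfur to the carbon bearing the tert-butyl group. As drawn, S2, C7, C3 and C9 each gain one new neighbour, and the hydrogen stays on C3. The product as drawn holds a five-membered ring of one sulfur, one nitrogen and three carbons. Of these ring atoms, S2, N8 and C7 come from the nitrile sulfide, and C3 and C9 come from the alkyne. The tert-butyl group therefore stands next to sulfur in the ring, the pentafluorophenyl ring stands next to nitrogen, and the carbon with the hydrogen lies between the two substituted carbons. C7-N8 and C3-C9 are drawn as triple bonds on the left and as ring bonds on the right.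

What follows is electronic energy at B3LYP-D3(BJ)/def2-SVP in the gas phase wherever nothing else is named, with each barrier counted from the complex of the two partners. Further, by bond order is meant the Wiberg bond order in the IAO basis. Where on the path does the transition state lie? The transition state comes at 19% of the stretch of the path in which the bonds change. The atoms to look at there are C7 with C3, and S2 with C9: at 19% of the stretch of the path in which the bonds change the electronic energy at B3LYP-D3(BJ)/def2-SVP in the gas phase is 14.6 kcal/mol above the complex of the two partners, with C7-C3 at 2.27 Å (bond order 0.24), S2-C9 at 2.93 Å (0.18). Judged by how far the bond changes have come, the transition state is early.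

How high is the barrier? The calculation gives a 14.6 kcal/mol barrier in electronic energy above the complex of the two partners at B3LYP-D3(BJ)/def2-SVP in the gas phase. Beside it stands a 17.0 kcal/mol barrier in electronic energy above the complex of the two partners at ωB97M-V/def2-TZVP//B3LYP-D3(BJ)/def2-SVP in the gas phase. The path has a single stage.

The bonds to look at next are again C7-C3 and S2-C9: at 76% of the stretch of the path in which the bonds change the electronic energy at B3LYP-D3(BJ)/def2-SVP in the gas phase is 36.6 kcal/mol below the complex of the two partners, with C7-C3 at 1.51 Å (bond order 1.09), S2-C9 at 2.23 Å (0.88). The point at 76% of that stretch is not the path's end: its energy stands 36.6 kcal/mol above the minimum at the product end of the path. The step as a whole comes with a reaction energy of -73.2 kcal/mol in electronic energy between the minima at the two ends of the path at B3LYP-D3(BJ)/def2-SVP in the gas phase. On the same geometries the more reliable ωB97M-V/def2-TZVP gives this step a reaction energy of -83.1 kcal/mol.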